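`C/[C:5](CC#N)=[S+:8]\[O-:7].C[C:6]#[C:9]Br>>C[C@@:5]1(CC#N)[S:8][O:7][C:9](Br)=[C:6]1C`

`CC(C)/[C:5](C)=[S+:8]/[O-:7].C[C:6]#[C:9]Br>>CC(C)[C@@:5]1(C)[S:8][O:7][C:9](Br)=[C:6]1C`

The pair shown is made of two reactions of a single class: from left to right as drawn, a 1,3-dipolar cycloaddition of a sulfine (a thiocarbonyl oxide) to an alkyne each time.

Both reactions start from the same alkyne, with a methyl group on C6 and a bromine atom on C9, and from a sulfine in which C5 is doubly bonded to S8 and S8 carries O7. S8 bears the formal positive charge and O7 the formal negative one. On the right-hand side of each reaction stands one neutral molecule, a five-membered ring running C5, S8, O7, C9, C6 and back to C5. Two bonds are new in this ring: C5-C6 and O7-C9. C5-S8 drops to a single bond, C6-C9 drops from a triple to a double bond, and the formal charges on S8 and O7 are gone. No pair of atoms bonded on the left-hand side has lost its bond on the right-hand side. The one changed group is a substituent on C5: a cyanomethyl group in the cyanomethyl member, an isopropyl group in the isopropyl member. On the left-hand side this group sits on C5, an atom whose bonds change. On the right-hand side it sits on the same atom, now a ring carbon bonded to S8 and C6. The cyano group of the cyanomethyl member lies one methylene removed from C5; in the isopropyl member, two methyl groups stand on the carbon attached to C5.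

Lower means more negative or less positive, and a lower member is named only where the two differ by more than 1.0 kcal/mol; a reaction energy is, for both members, the difference between the separate, relaxed molecules of the two sides, left-hand side subtracted from right-hand side; at neither level is a structure relaxed again: reactants and products stand as optimised at B3LYP-D3(BJ)/def2-SVP; only the level changes; the reaction energies stay electronic and in the gas phase.

Taken at B3LYP-D3(BJ)/def2-SVP, the reaction energy is -62.4 kcal/mol in the cyanomethyl member's case and -61.3 kcal/mol in the isopropyl member's: the cyanomethyl member is lower in reaction energy by 1.1 kcal/mol.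

At ωB97M-V/def2-TZVP the reaction energy of the cyanomethyl member is -52.8 kcal/mol and that of the isopropyl member -51.3 kcal/mol; the two differ by 1.5 kcal/mol, with the cyanomethyl member the lower.

The difference, the isopropyl member's reaction energy less the cyanomethyl member's, is itself a reaction energy: that of a formal exchange, the isopropyl member's reaction run forwards and the cyanomethyl member's run backwards.

Putting ωB97M-V/def2-TZVP in place of B3LYP-D3(BJ)/def2-SVP shifts the cyanomethyl member's reaction energy by +9.6 kcal/mol and the isopropyl member's by +10.0 kcal/mol; the difference reads +1.1 kcal/mol at B3LYP-D3(BJ)/def2-SVP and +1.5 kcal/mol at ωB97M-V/def2-TZVP and so changes by 0.4 kcal/mol.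

For 566 pairs from 461 reactions of the class, this change of level shifts a reaction energy by 11.6 kcal/mol and the difference within a pair by 0.6 kcal/mol, median sizes; in eight pairs out of ten the difference changes by at most 1.8 kcal/mol; 435 pairs can be ranked at B3LYP-D3(BJ)/def2-SVP, and at ωB97M-V/def2-TZVP the ranking is unchanged in 374, reversed in none and lost, as too close, in 61; this pair was itself counted.

For a pair of the class that was not counted, the difference at B3LYP-D3(BJ)/def2-SVP serves as the estimate at ωB97M-V/def2-TZVP, to within 1.8 kcal/mol eight times out of ten; the lower member stays the lower in 374 of 435 pairs that can be ranked; the 0.6 kcal/mol of a difference compares with 11.6 kcal/mol for a reaction energy on its own: at least double; the 1.8 kcal/mol reflects how the differences scatter, not how accurate either level is.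

In this pair the difference changes by 0.4 kcal/mol, within the rule's 1.8 kcal/mol; the ranking is the same both times: the cyanomethyl member lies lower at B3LYP-D3(BJ)/def2-SVP and at ωB97M-V/def2-TZVP.

How often such an estimate holds was counted on some computed cases of the class; for further cases it may hold less often.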